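As drawn in `COC[C:9]#[N+:5][CH-:4]/[C:1](C(F)(F)F)=[N:7]/C>>COC[c:9]1[n:7](C)[c:1](C(F)(F)F)[cH:4][n:5]1`, C9 carries a methoxymethyl group, whose methylene carbon is bonded directly to C9, while C1 carries a trifluoromethyl group, N7 a methyl group and C4 one hydrogen.

As drawn, from left to right, this step is a ring closure of a C-imidoyl nitrile ylide to an imidazole.

The reactant is an open chain of five atoms, linked in the sequence C9, N5, C4, C1, N7. C9 is joined to N5 by a triple bond, and N5 bears a formal positive charge. Its neighbour C4 bears a formal negative charge and is linked to C1 by a single bond. C1 is joined to N7 by a double bond. The one new connection in the drawing is C9-N7, the bond between the two ends of the chain, and it closes the ring. C1-N7 drops to a single bond, and C4-C1 rises to a double bond. C9-N5, a triple bond in the reactant, is a double bond in the product as written with localised bonds. The product is a five-membered ring in which N7 is bonded to C9, C1 and its methyl group, and in which N5 and C4 bear no formal charge.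

Harmonic frequencies, geometries and energies all come from B3LYP-D3(BJ)/def2-SVP; an ideal gas, 1 atm, 298.15 K; both barriers are heights above the reactant at its lowest located minimum; throughout this class one molecule passes through the saddle point. A Gibbs free energy of activation adds to the electronic barrier the changes in zero-point energy, thermal enthalpy and, times minus the temperature, entropy. This step shows 2.2 kcal/mol as electronic barrier and 2.5 kcal/mol in free energy, hence a correction of +0.3 kcal/mol. Taken alone the entropy term amounts to +1.1 kcal/mol; with one molecule, translation is kept and rotation nearly so, and what changes is vibration. The class is counted over 77 steps: their median correction is +0.6 kcal/mol, and four in five of them fall between +0.1 kcal/mol and +1.2 kcal/mol; the step told here lies inside that range. An estimate for a further step of the class: its electronic barrier and 0.6 kcal/mol on top, give or take 0.6 kcal/mol; at least four counted steps in five bear that out. Applied here the rule yields 2.8 kcal/mol, the calculation 2.5 kcal/mol; that leaves 0.3 kcal/mol, which is inside the margin.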